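`C[Si](C)(C)Cc1cc[c:1](-[c:4]2[n:9][o:6][c:7](=O)[o:2]2)s1`

What sits on the reacting atoms? C1 is a ring carbon of a thiophene, next to the sulfur, and the other carbon next to that sulfur carries a trimethylsilylmethyl group. C1 is bonded to C4, a carbon of a five-membered ring that holds C4, N9, O6, C7 and O2. C4 bears N9 and O2, O6 links N9 to C7, and C7 carries a carbonyl oxygen.

The step as drawn is `C[Si](C)(C)Cc1cc[c:1](-[c:4]2[n:9][o:6][c:7](=O)[o:2]2)s1>>C[Si](C)(C)Cc1cc[c:1]([N:9]=[C:4]=[O:2])s1.O=[C:7]=[O:6]`. The step drawn here, read from left to right, is a loss of carbon dioxide from a dioxazolone to an isocyanate (the Lossen type). One bond forms, C1-N9, and three break: C1-C4, N9-O6 and C7-O2. C4-O2 rises to a double bond, and O6-C7 rises to a double bond.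

How high should the climb be? The forecaster reasoned that the weak nitrogen-oxygen bond would give way ahead of the rest. It reasoned that the thienyl group would migrate well, since it should stabilise positive character at the migrating carbon. That help should keep the barrier beneath that of an unactivated alkyl analogue. The forecaster pictured a highly organised transition state with three bonds partly broken, and it expected this to push the barrier back up.

And the energy of the whole step? The forecaster reasoned that carbon dioxide would be exceptionally stable. It expected the product side to be heavily favoured because a ring holding a nitrogen-oxygen bond would give way to two cumulated systems.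

For what comes now, energies are given in electronic energy at ωB97M-V/def2-TZVP//B3LYP-D3(BJ)/def2-SVP in the gas phase and a barrier is counted from the reactant at its lowest located minimum, unless something else is named. In the calculation the step faces a 43.8 kcal/mol barrier in electronic energy above the reactant at its lowest located minimum at ωB97M-V/def2-TZVP//B3LYP-D3(BJ)/def2-SVP in the gas phase. The blind forecast of 34.0 kcal/mol for the barrier in electronic energy above the reactant at its lowest located minimum at ωB97M-V/def2-TZVP//B3LYP-D3(BJ)/def2-SVP in the gas phase lies 9.8 kcal/mol under the calculated value.

Does the number depend on where the count begins? A second starting point lies on the path itself. From it the computed path shows a 43.1 kcal/mol barrier in electronic energy above the minimum at the reactant end of the path at ωB97M-V/def2-TZVP//B3LYP-D3(BJ)/def2-SVP in the gas phase.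

What do other levels make of the same saddle point? On the geometries optimised at B3LYP-D3(BJ)/def2-SVP, the saddle point's and those of the minima on both sides, the barrier in electronic energy above the reactant at its lowest located minimum in the gas phase comes to 39.9 kcal/mol at B3LYP-D3(BJ)/def2-SVP, 50.8 kcal/mol at M06-2X/6-31G(d), 47.9 kcal/mol at ωB97X-D/def2-SVP and 43.8 kcal/mol at ωB97M-V/def2-TZVP. Two of these levels can be set against the geometry's own. Going from B3LYP-D3(BJ)/def2-SVP to M06-2X/6-31G(d)//B3LYP-D3(BJ)/def2-SVP, in electronic energy in the gas phase, raises the barrier, counted from the reactant at its lowest located minimum, by 10.9 kcal/mol. In the same way, going from B3LYP-D3(BJ)/def2-SVP to ωB97X-D/def2-SVP//B3LYP-D3(BJ)/def2-SVP, in electronic energy in the gas phase, raises the barrier, counted from the reactant at its lowest located minimum, by 8.0 kcal/mol.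

The surrounding medium is the last thing varied. Going from the gas phase to a conductor-like polarizable continuum model of acetonitrile at B3LYP-D3(BJ)/def2-SVP, in electronic energy, lowers the barrier, counted from the reactant at its lowest located minimum, by 1.7 kcal/mol. The same solvent comes once more. Going from the gas phase to the SMD (solvation model based on density) continuum model of acetonitrile at B3LYP-D3(BJ)/def2-SVP, in electronic energy, lowers the barrier, counted from the reactant at its lowest located minimum, by 1.8 kcal/mol. The other solvent comes next. Going from the gas phase to a conductor-like polarizable continuum model of toluene at B3LYP-D3(BJ)/def2-SVP, in electronic energy, moves the barrier, counted from the reactant at its lowest located minimum, by 0.8 kcal/mol: the two values count as about the same. Its second model completes the set: going from the gas phase to the SMD (solvation model based on density) continuum model of toluene at B3LYP-D3(BJ)/def2-SVP, in electronic energy, moves the barrier, counted from the reactant at its lowest located minimum, by 0.9 kcal/mol: the two values count as about the same.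

Where does the step lead? The path ends with a -37.7 kcal/mol reaction energy in electronic energy between the minima at the two ends of the path at ωB97M-V/def2-TZVP//B3LYP-D3(BJ)/def2-SVP in the gas phase. The geometry's own level gives a -43.0 kcal/mol reaction energy in electronic energy between the minima at the two ends of the path at B3LYP-D3(BJ)/def2-SVP in the gas phase. The separated molecules come to a -34.2 kcal/mol reaction energy in electronic energy between the separate, relaxed molecules of the two sides at ωB97M-V/def2-TZVP//B3LYP-D3(BJ)/def2-SVP in the gas phase. The blind forecast of -50.0 kcal/mol for the reaction energy in electronic energy between the separate, relaxed molecules of the two sides at ωB97M-V/def2-TZVP//B3LYP-D3(BJ)/def2-SVP in the gas phase lies 15.8 kcal/mol under the calculated value.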